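`FC(F)(F)[C:6]#[N+:2][S-:7].C[C:9]1=[CH:4]CCCC1=O`

I need C6-C9 and S7-C4 made, and I read both off `FC(F)(F)[C:6]#[N+:2][S-:7].C[C:9]1=[CH:4]CCCC1=O>>C[C@@:9]12C(=O)CCC[C@@H:4]1[S:7][N:2]=[C:6]2C(F)(F)F`. Two bonds form, and nothing breaks outright. C9-C4 drops to a single bond. C6-N2 is drawn triple on the left and double on the right. C9 carries the methyl group and is bonded to the ketone carbon. C6 carries the trifluoromethyl group. The product has a five-membered ring fused to the six-membered ring of the ketone.

As drawn, from left to right, this step is a 1,3-dipolar cycloaddition of a nitrile sulfide to an alkene.

Now I ask for the barrier, and I split the question. How high is this saddle point? In which kind of energy? Counted from where? I commit to a convention: energies are given in electronic energy at ωB97M-V/def2-TZVP//B3LYP-D3(BJ)/def2-SVP in the gas phase, unless something else is named, and a barrier is counted from the separated molecules. On that footing the step has a 4.3 kcal/mol barrier in electronic energy above the separated molecules at ωB97M-V/def2-TZVP//B3LYP-D3(BJ)/def2-SVP in the gas phase.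

I walk through the kinds of energy one at a time. Zero-point energy comes next, and I write down a 5.1 kcal/mol barrier in electronic energy with zero-point energy above the separated molecules at ωB97M-V/def2-TZVP//B3LYP-D3(BJ)/def2-SVP in the gas phase. Enthalpy is the next kind, and there the saddle point carries a 4.7 kcal/mol barrier in enthalpy above the separated molecules at ωB97M-V/def2-TZVP//B3LYP-D3(BJ)/def2-SVP in the gas phase.

The free energy of activation is the free-energy gap between the saddle point and the zero of the count, the quantity on which a rate constant depends exponentially. The harmonic treatment yields an 18.9 kcal/mol barrier in free energy (harmonic, 1 atm) above the separated molecules at ωB97M-V/def2-TZVP//B3LYP-D3(BJ)/def2-SVP in the gas phase. I switch the treatment of the low modes and get a 19.0 kcal/mol barrier in free energy (low modes after Grimme, 1 atm) above the separated molecules at ωB97M-V/def2-TZVP//B3LYP-D3(BJ)/def2-SVP in the gas phase. Then I move to the molar standard state, and the calculation delivers a 17.0 kcal/mol barrier in free energy (harmonic, 1 M) above the separated molecules at ωB97M-V/def2-TZVP//B3LYP-D3(BJ)/def2-SVP in the gas phase. With the low modes after Grimme in that standard state I note a 17.1 kcal/mol barrier in free energy (low modes after Grimme, 1 M) above the separated molecules at ωB97M-V/def2-TZVP//B3LYP-D3(BJ)/def2-SVP in the gas phase.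

Now the zero. Two partners give me two places to count from. The calculation places the saddle point at a 10.5 kcal/mol barrier in electronic energy above the complex of the two partners at ωB97M-V/def2-TZVP//B3LYP-D3(BJ)/def2-SVP in the gas phase. Back in free energy, I write down a 14.0 kcal/mol barrier in free energy (harmonic, 1 M) above the complex of the two partners at ωB97M-V/def2-TZVP//B3LYP-D3(BJ)/def2-SVP in the gas phase. How far apart do the two zeros lie? Counted from the complex of the two partners the barrier in electronic energy at B3LYP-D3(BJ)/def2-SVP in the gas phase is 8.8 kcal/mol higher than counted from the separated molecules. Keep basis-set superposition in mind: with a double-zeta basis, partners that sit close use each other's basis functions, so the complex and the saddle point both come out a few kcal/mol too low relative to the separated molecules.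

One question remains: where does the step lead? The path has a reaction energy in electronic energy between the minima at the two ends of the path at B3LYP-D3(BJ)/def2-SVP in the gas phase that comes to -38.1 kcal/mol. The step shows a reaction energy in electronic energy between the minima at the two ends of the path at ωB97M-V/def2-TZVP//B3LYP-D3(BJ)/def2-SVP in the gas phase that comes to -49.5 kcal/mol.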